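On seeing `c1c2cc(/[C:5](=[CH:2]/CC=C(C)C)[O:6][CH2:9][CH:4]=[CH2:1])oc2ccc1O>>c1c(cc2c(oc(c2)[C:5](=[O:6])[C@@H:2]([CH2:1][CH:4]=[CH2:9])CC=C(C)C)c1)O`, the forecaster thought that a carbonyl group gained at C5 would make the step release energy.

In kind, the step is a Claisen rearrangement of an allyl enol ether.

Which bonds are at stake? In the reactant, C9 is bonded to O6, and C5 carries O6, C2 and the benzofuran ring. In the product, C1 is bonded to C2, O6 is the ketone oxygen on C5, and C9 is a terminal alkene carbon. The C1-C2 bond forms and the C9-O6 bond breaks.

How high should the barrier be? The forecaster reasoned from the barrier of the parent system. It reasoned that the benzofuranyl group on C5 would carry partial positive and radical character from that carbon into the ring, and that this would lower the barrier, but the premise is mistaken: C5 is the middle atom of the oxa-allyl unit, whose radical character lies on O6 and C2. Conjugation of the ring with the enol double bond should be partly retained, which should limit the supposed gain. The forecaster judged that the prenyl-type chain on C2 would add slight hindrance at that carbon and that the distant hydroxyl group would barely matter.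

How far apart should the reacting atoms sit at the saddle point? The forecaster pictured a transition state with bond breaking ahead of bond making. It reasoned that the ring on C5 would make the structure a little looser than the parent, with more carbon-oxygen cleavage. It expected the breaking C9-O6 bond to be stretched and the forming C1-C2 bond to remain long.

Now the calculation. OrbMol v2 (a neural network potential) yielded the coordinates and energies. Barriers count from the starting minimum, in gas-phase electronic energy, unless noted.

What does the energy profile look like? The calculation puts the step at a reaction energy of -21.4 kcal/mol between the two end minima. The step carries a 25.5 kcal/mol barrier, and the blind forecast of 26.5 kcal/mol for the barrier was 1.0 kcal/mol too high. The path started from one initial conformer.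

Next, the breaking bond. The reactant has C9-O6 at 1.44 Å in the path's first minimum, and the saddle point has C9-O6 of length 1.88 Å at the transition state. The guess of 2.01 Å for C9-O6 turned out 0.13 Å too long.

What of the bonds in between? The bond orders are Wiberg's, computed with GFN2-xTB. The saddle point carries a bond order of 0.48 for C9-O6 at the saddle. In the allyl part it shows a bond order of 1.36 for C4-C9 and a bond order of 1.55 for C1-C4. In the enol part it shows a bond order of 1.41 for C5-C2 and a bond order of 1.33 for O6-C5.

There remains the forming bond. The saddle point gives it a bond order of 0.32 for C1-C2. The product has C1-C2 of length 1.55 Å at the product end of the path, and the saddle point has C1-C2 of length 2.22 Å at the transition state. The guess of 2.32 Å for C1-C2 lay 0.10 Å too long. The potential imitates ωB97M-V with def2-TZVPD. The energy of the saddle point was lowered by three tenths of a kcal/mol, to agree with DFT on similar steps.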